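Read the drawing before trusting any number: `c1(C(/[CH:2]=[CH:5]/c2cc(n(c2)C)/C=C/C(NO)=O)=O)ccsc1.C1[CH:1]=[CH:9][CH:4]=[CH:6]1>>n1(C)cc([C@H:5]2[C@@H:1]3[CH:9]=[CH:4][C@H:6]([C@@H:2]2C(c2ccsc2)=O)C3)cc1/C=C/C(NO)=O`. On the alkene of the substrate, C5 carries a five-membered nitrogen ring whose nitrogen bears a methyl group, and C2 carries a carbonyl group joined to a five-membered sulfur ring. The nitrogen ring also bears a second alkene chain, ending in a carbonyl group joined to a nitrogen with a hydroxyl group, and the atoms of that chain carry no labels. In the cyclopentadiene, C1 and C6 are each joined to the ring's methylene carbon; the drawn double bonds are C1-C9 and C4-C6, with the single bond C9-C4 between them.

Comparing the two sides of the drawing, C5-C1 forms and C2-C6 forms. C5-C2 turns into a single bond, as do C1-C9 and C4-C6, and C9-C4 becomes double. Read left to right, the step is a Diels-Alder reaction.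

What has to be known that the drawing leaves open? Do C5-C1 and C2-C6 differ in length at the transition state? Which partner gives up charge? How high is the barrier, and where does the step end? The coordinates and energies stem from the neural network potential OrbMol v2. The potential imitates ωB97M-V with def2-TZVPD. Geometries and energies both include a correction from a small network trained on related steps at the potential's target DFT level.

Take the lengths. C5-C1 in the transition structure, 2.08 Å, is shorter than C2-C6, 2.32 Å. And what do these bonds measure once formed? The calculation finds C5-C1 measuring 1.57 Å at the path's product end and C2-C6 measuring 1.57 Å at the product end.

Length is one measure, and a sceptic asks for a second. On the terms used here, GFN2-xTB yielded both the charges and the Wiberg bond orders. The new bonds show C5-C1 with a bond order of 0.38 at the transition state and C2-C6 with a bond order of 0.26. The substrate's alkene bond has C5-C2 with a bond order of 1.39. Around the ring of the cyclopentadiene stand C1-C9 with a bond order of 1.42, C9-C4 with a bond order of 1.40 and C4-C6 with a bond order of 1.49.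

Which way has charge moved between the partners? The cyclopentadiene has given up electron density at the saddle point, and the substrate has taken up electron density at the transition state.

Only now do energies have a place. For the energies, the zero is the complex of both partners, in gas-phase electronic energy. How high is the climb? This step has an activation barrier of 20.1 kcal/mol. And where does it finish? The calculation assigns it an energy change of -18.4 kcal/mol from start to end of the path. The start is one located arrangement of the partners, in one conformer, which need not be the lowest. The carbonyl group on the alkene lies under the diene (endo), and the other approach is not told here.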